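Begin at the reactant end of the path, where no bond has yet started to change, and trust only what the drawing shows: `[H]/N=[C:4](C)/[N+:7](=[CH:1]\C)[C-:3](C)C>>[H]/N=[C:4](\C)[C:3](C)(C)/[N:7]=[CH:1]/C`. What is actually bonded to what in the reactant? N7 carries three carbons, C1, C3 and C4, and the formal positive charge. C3 carries two methyl groups and the formal negative charge. C1 bears a hydrogen and a methyl group and is drawn with a double bond to N7. C4 bears a methyl group and a double bond to a nitrogen that holds a hydrogen. Is any of that still there on the right-hand side? There, C4 has kept its methyl group and its double bond to that nitrogen, C1 has kept its double bond to N7, and C3 has kept both methyl groups and its link to N7. Both formal charges are gone. What has changed, then? C3-C4 forms and C4-N7 breaks, so C4 has gone from N7 to C3. C3-N7 is drawn single on both sides and C1-N7 double on both sides, and the drawing says nothing further of them.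

The calculation has a ring of three atoms at the transition state, C3, C4 and N7, with C1-N7 outside it. The path runs in one stage. For the heights to come, barriers are counted from the minimum at the reactant end of the path; unless something else is named they are given in electronic energy, in the gas phase, at B3LYP-D3(BJ)/def2-SVP. For the bonds, bond orders are Wiberg bond orders in the IAO basis.

Take C3 and C4, the pair of the bond that forms. Where on the path does the transition state lie? The transition state lies at 54% of the stretch of the path in which the bonds change. How far apart are C3 and C4 there, and what of C4-N7? At 54% of the stretch of the path in which the bonds change the electronic energy at B3LYP-D3(BJ)/def2-SVP in the gas phase is 23.6 kcal/mol above the minimum at the reactant end of the path, with C3-C4 at 1.86 Å (bond order 0.47), C4-N7 at 1.59 Å (0.68). How high is that barrier? The step has a barrier in electronic energy above the minimum at the reactant end of the path at B3LYP-D3(BJ)/def2-SVP in the gas phase that comes to 23.6 kcal/mol. Beside it stands a barrier in electronic energy above the minimum at the reactant end of the path at ωB97M-V/def2-TZVP//B3LYP-D3(BJ)/def2-SVP in the gas phase that comes to 21.9 kcal/mol. How does the transition state stand against the changes at C3, C4 and N7: early or late? Judged by how far the bond changes have come, the transition state is early.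

Now C4-N7, the bond that breaks. What is left of it further along the stretch? At 99% of the stretch of the path in which the bonds change the electronic energy at B3LYP-D3(BJ)/def2-SVP in the gas phase is 12.1 kcal/mol below the minimum at the reactant end of the path, with C3-C4 at 1.59 Å (bond order 0.89), C4-N7 at 2.11 Å (0.06). At 99% of that stretch the path is not yet at its end: the energy there lies 24.8 kcal/mol above the minimum at the product end of the path. The reaction has a reaction energy in electronic energy between the minima at the two ends of the path at B3LYP-D3(BJ)/def2-SVP in the gas phase that comes to -36.9 kcal/mol. With the geometries unchanged, a better level, ωB97M-V/def2-TZVP, gives this step a reaction energy of -45.0 kcal/mol.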